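What could the forecaster see? It had the structures and the list of bonds that change, and it had no number from the calculation. The reaction as drawn is `[H]/N=[CH:2]\[C:5](=[O:1])[NH2:6]>>[O+:1]#[C-:5].[H]/N=[CH:2]\[NH2:6]`. On the left, C5 carries O1 and is joined to both C2 and N6. On the right, C5 and O1 stand alone as carbon monoxide, and N6 sits on C2 in the formamidine. So N6-C2 forms, C5-C2 and C5-N6 break, and the departing carbon keeps only its oxygen.

What follows from that alone? The forecaster pictured a single concerted extrusion in which the amino group moves across to C2 as C5 departs. It expected a three-membered arrangement of C5, C2 and N6, with all three partly bonded to one another. How high should such a step stand? The forecaster reasoned that two strong sigma bonds would have to rupture in one step. It thought that the lone pair on N6 could begin to bond to the electrophilic C2. It argued that the new triple bond of the departing fragment should help as well. The forecaster judged that this help would be limited and that the cost of the two ruptures should dominate. What should the transition state look like? The forecaster expected C5-C2 to stretch so that N6 could bridge. It expected C5-N6 to be partly retained during the bridging. Where along the path should the transition state lie? The forecaster assumed that the step would cost energy overall, and it concluded that the transition state should be central.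

Now the calculation, and the height comes first. What follows is electronic energy at ωB97M-V/def2-TZVP on geometries from B3LYP-D3(BJ)/def2-SVP in the gas phase wherever nothing else is named, with each barrier counted from the minimum at the reactant end of the path. The calculation gives a barrier in electronic energy above the minimum at the reactant end of the path at ωB97M-V/def2-TZVP//B3LYP-D3(BJ)/def2-SVP in the gas phase that comes to 85.5 kcal/mol. The blind forecast of 58.0 kcal/mol for the barrier in electronic energy above the minimum at the reactant end of the path at ωB97M-V/def2-TZVP//B3LYP-D3(BJ)/def2-SVP in the gas phase was 27.5 kcal/mol too low. And the balance of the whole step? It stands at a 7.2 kcal/mol reaction energy in electronic energy between the minima at the two ends of the path at ωB97M-V/def2-TZVP//B3LYP-D3(BJ)/def2-SVP in the gas phase. Is this one barrier, or are there several? The path runs in one stage, and the structure at the top carries a single imaginary frequency of 737i cm-1.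

The three atoms C5, C2 and N6 form the ring of the transition state, and C5-O1 lies outside it. What has happened to the carbon-carbon bond? The optimised path has C5-C2 at 1.52 Å at the reactant end of the path and then C5-C2 at 1.69 Å at the transition state. The forecast of 1.95 Å for C5-C2 was 0.26 Å too long. The amide bond is the next thing to check. Here the path runs from C5-N6 at 1.37 Å at the reactant end of the path to C5-N6 at 1.72 Å at the transition state. The forecast of 1.75 Å for C5-N6 was 0.03 Å too long, which counts as a hit. On the forming bond, the calculation shows N6-C2 at 1.69 Å and then N6-C2 at 1.38 Å at the product end of the path. Which of these motions does the imaginary mode carry? C5-N6 makes up 42% of the stretching of the three forming and breaking bonds in the imaginary mode, N6-C2 makes up 30% of the stretching of the three forming and breaking bonds in the imaginary mode, and C5-C2 makes up 28% of the stretching of the three forming and breaking bonds in the imaginary mode.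

How far has each bond changed? Charges are IAO charges and bond orders are Wiberg bond orders in the IAO basis, at B3LYP-D3(BJ)/def2-SVP. The structure at the top has N6-C2 with a bond order of 0.62 at the transition state, C5-C2 with a bond order of 0.66 and C5-N6 with a bond order of 0.63. The bond order of C5-C2 at the transition state, 0.66, and that of C5-N6, 0.63, are about the same. Outside the ring stands C5-O1 with a bond order of 2.10 at the transition state. What share of each change is done? N6-C2 stands at 52% of its change in bond order, C5-C2 stands at 31% of its change in bond order, and C5-N6 stands at 48% of its change in bond order. C5-N6 is further along than C5-C2 at the transition state. Along the path N6-C2 and C5-N6 change together. On average the three forming and breaking bonds stand at 44% of their change in bond order at the transition state, with a synchronicity of 0.86 at the transition state. The blind forecast that the transition state would be central holds: the saddle point is central.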